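Notes to self, starting at the reactant end, where every bond is still as drawn. The two partners are the fluoride ion `[F-]` and the benzylic bromide `Fc1ccc(CBr)cc1`. With labels the whole step is `[F-:7].Fc1ccc([CH2:5][Br:6])cc1>>Fc1ccc([CH2:5][F:7])cc1.[Br-:6]`. The ring carries a fluorine of its own at the position opposite the methylene group; that fluorine is bonded to a ring carbon on both sides of the arrow and takes no part. The action is all at C5, the methylene carbon, which holds two hydrogens, the ring and Br6.

What has to happen can be read straight off the drawing. F7-C5 forms. C5-Br6 breaks. F7 arrives with a formal negative charge, and Br6 leaves with one, giving `FCc1ccc(F)cc1` and `[Br-]`.

Questions to carry along the path. How do the two distances at C5 stand at the start of the stretch in which the bonds change, and how do they stand close to its end? Where on that stretch is the transition state? Which of the two bond changes has come further there? How high is the barrier?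

Two conventions, so I do not get confused when rereading. For the bonding measures, by bond order is meant the Wiberg bond order in the IAO basis, by charge the IAO charge. For the numbers in kcal/mol, energies are given in electronic energy at B3LYP-D3(BJ)/ma-def2-SVP (with p functions on hydrogen) in a conductor-like polarizable continuum model of acetonitrile, unless something else is named, and a barrier is counted from the complex of the two partners; the geometries were optimised in that medium too.

Now the walk. The thing to look at near the start is C5 with its two halogen neighbours: in the calculation, at 2% of the stretch of the path in which the bonds change the electronic energy at B3LYP-D3(BJ)/ma-def2-SVP (with p functions on hydrogen) in a conductor-like polarizable continuum model of acetonitrile is 3.1 kcal/mol above the complex of the two partners, with F7-C5 at 2.64 Å (bond order 0.04), C5-Br6 at 2.10 Å (0.85).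

Next thing to locate is the top. According to the computed path, the transition state comes at 42% of the stretch of the path in which the bonds change. On the character of that saddle point, judged by how far the bond changes have come, the transition state is early. Which bond has moved further at that spot? There C5-Br6 is further along than F7-C5 at the transition state. For the midpoint of each change, C5-Br6 is half changed at 45% of the stretch of the path in which the bonds change, and F7-C5 is half changed at 64% of that stretch. As for the shape of the whole event, along the path the bonds change in one stage.

Past the top, the same two distances at C5 are again what to check, now toward the product side, where at 75% of the stretch of the path in which the bonds change the electronic energy at B3LYP-D3(BJ)/ma-def2-SVP (with p functions on hydrogen) in a conductor-like polarizable continuum model of acetonitrile is 0.3 kcal/mol below the complex of the two partners, with F7-C5 at 1.79 Å (bond order 0.54), C5-Br6 at 2.77 Å (0.15).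

That leaves the height of the top itself. The path's own saddle point stands for a 7.6 kcal/mol barrier in electronic energy above the complex of the two partners at B3LYP-D3(BJ)/ma-def2-SVP (with p functions on hydrogen) in a conductor-like polarizable continuum model of acetonitrile. A single-point energy on the same geometries yields a 7.7 kcal/mol barrier in electronic energy above the complex of the two partners at ωB97M-V/def2-TZVP//B3LYP-D3(BJ)/ma-def2-SVP (with p functions on hydrogen) in a conductor-like polarizable continuum model of acetonitrile.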